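A cyclopropyl group on nitrogen and two fluorinated groups on a carbonyl carbon stand next to the reacting atoms in the reaction `C1CC1[N+:3](=[CH2:2])[O-:9].FC(F)[C:7](C(F)(F)F)=[O:6]>>FC(F)[C@:7]1(C(F)(F)F)[O:9][N:3](C2CC2)[CH2:2][O:6]1`. The step drawn here, read from left to right, is a 1,3-dipolar cycloaddition of a nitrone to a carbonyl group. The nitrone `[CH2:2]=[N+:3]([O-:9])C1CC1` has N3 at its centre, bonded to the cyclopropyl group, to O9 and, by a double bond, to the methylene carbon C2. N3 carries the formal positive charge and O9 the formal negative charge. The ketone `[O:6]=[C:7](C(F)F)C(F)(F)F` has C7 as its carbonyl carbon, bearing the difluoromethyl and trifluoromethyl groups and doubly bonded to O6. The product `FC(F)[C@@:7]1(C(F)(F)F)[O:6][CH2:2][N:3](C2CC2)[O:9]1` has no formal charge on any atom and contains a five-membered ring of three heteroatoms and two carbons. Two bonds are new on the product side: C2-O6 forms between the methylene carbon and the carbonyl oxygen, and O9-C7 forms between the nitrone oxygen and the carbonyl carbon. C2-N3 drops to a single bond, and O6-C7 drops to a single bond. What is gone from the reactants is the second bond of each of these two pairs of atoms; neither pair comes apart. In the product, C7 carries four different substituents, namely O6, O9 and the two fluorinated groups, and the drawing gives one configuration at this centre. C2 keeps its two hydrogens and now stands between N3 and O6. All energies are electronic energies in the gas phase; reaction energies are differences between the separate, relaxed molecules of the two sides; the two levels differ in how the energy is computed, not in the structures: the geometries are those of B3LYP-D3(BJ)/def2-SVP. This step's reaction energy reads -28.8 kcal/mol at B3LYP-D3(BJ)/def2-SVP and -20.7 kcal/mol at B3LYP-D3(BJ)/def2-TZVP: the reaction energy shifts by +8.1 kcal/mol. Within the class, over 36 counted steps, the median shift is +7.9 kcal/mol and eight of ten fall between +5.9 kcal/mol and +9.0 kcal/mol; this step, one of those counted, lies inside that span. For a further step of this class, the class's rule gives that step's reaction energy at B3LYP-D3(BJ)/def2-TZVP as the one at B3LYP-D3(BJ)/def2-SVP plus 7.9 kcal/mol, usually to within 2.0 kcal/mol (how far that span reaches from its median); such a margin covers the move from one level to the other and says nothing of the error left at the second. This step by the rule: -28.8 kcal/mol plus 7.9 kcal/mol comes to -20.9 kcal/mol; the calculation at B3LYP-D3(BJ)/def2-TZVP has -20.7 kcal/mol, 0.2 kcal/mol away, inside the margin.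

How often such an estimate holds was counted on some computed cases of the class; for further cases it may hold less often.

With the geometries unchanged, a better level, ωB97M-V/def2-TZVP, gives this step a reaction energy of -32.2 kcal/mol.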